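Student: I keep seeing several numbers quoted for one barrier, so which one is the barrier of this azide step?

Tutor: Start with the drawing: `Fc1cccc([N:6]=[N+:2]=[N-:9])c1.O=C1OC[CH:3]=[CH:5]1>>O=C1OC[C@H:3]2[N:6](c3cccc(F)c3)[N:2]=[N:9][C@@H:5]12`. In the azide, N6 carries the benzene ring with its fluorine, N2 is the central nitrogen and N9 is the terminal one. In the five-membered ring ester, C5 is bonded to the carbonyl carbon, and C3 is bonded to the ring methylene group that leads on to the ring oxygen. Two bonds form, N6-C3 and N9-C5, and C3-C5 and N6-N2 each drop to a single bond. A new ring of five atoms closes: C3, N6, N2, N9 and C5.

The step drawn here, read from left to right, is a 1,3-dipolar cycloaddition of an azide to an alkene.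

So what is open? How high does the saddle point between these two ends stand, in which kind of energy, and counted from where?

Let us fix a convention for a start. Energies are given in electronic energy at ωB97M-V/def2-TZVP//B3LYP-D3(BJ)/def2-SVP in the gas phase and a barrier is counted from the separated molecules, unless something else is named. On that convention the step has a barrier of 19.1 kcal/mol in electronic energy above the separated molecules at ωB97M-V/def2-TZVP//B3LYP-D3(BJ)/def2-SVP in the gas phase.

Now go from one kind of energy to the next. With the zero-point term included, the same saddle point stands at a barrier of 20.0 kcal/mol in electronic energy with zero-point energy above the separated molecules at ωB97M-V/def2-TZVP//B3LYP-D3(BJ)/def2-SVP in the gas phase. Enthalpy brings a barrier of 19.6 kcal/mol in enthalpy above the separated molecules at ωB97M-V/def2-TZVP//B3LYP-D3(BJ)/def2-SVP in the gas phase.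

The free energy of activation is the difference in Gibbs energy between the saddle point and the state the count starts from. The harmonic treatment yields a barrier of 32.5 kcal/mol in free energy (harmonic, 1 atm) above the separated molecules at ωB97M-V/def2-TZVP//B3LYP-D3(BJ)/def2-SVP in the gas phase. A different handling of the low modes brings a barrier of 33.7 kcal/mol in free energy (low modes after Grimme, 1 atm) above the separated molecules at ωB97M-V/def2-TZVP//B3LYP-D3(BJ)/def2-SVP in the gas phase. The standard state is the remaining switch, and the harmonic treatment then yields a barrier of 30.6 kcal/mol in free energy (harmonic, 1 M) above the separated molecules at ωB97M-V/def2-TZVP//B3LYP-D3(BJ)/def2-SVP in the gas phase. With the low modes after Grimme, the same switch brings a barrier of 31.8 kcal/mol in free energy (low modes after Grimme, 1 M) above the separated molecules at ωB97M-V/def2-TZVP//B3LYP-D3(BJ)/def2-SVP in the gas phase.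

From where is all this counted? Up to here, from the separated molecules. The two partners also form a complex, the minimum at the reactant end of the path, and a count can start there instead. From that complex the step has a barrier of 25.8 kcal/mol in electronic energy above the complex of the two partners at ωB97M-V/def2-TZVP//B3LYP-D3(BJ)/def2-SVP in the gas phase. Free energy, counted from the same complex, yields a barrier of 28.2 kcal/mol in free energy (harmonic, 1 M) above the complex of the two partners at ωB97M-V/def2-TZVP//B3LYP-D3(BJ)/def2-SVP in the gas phase.

How far apart do the two zeros lie?

Counted from the complex of the two partners the barrier in electronic energy at B3LYP-D3(BJ)/def2-SVP in the gas phase is 8.5 kcal/mol higher than counted from the separated molecules. The depth of the complex is no sharp number here: in a double-zeta basis close partners borrow each other's basis functions, and that lowers both the complex and the transition state by a few kcal/mol against the separated molecules.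

Where does the step lead?

The step has a reaction energy that comes to -18.0 kcal/mol in electronic energy between the minima at the two ends of the path at ωB97M-V/def2-TZVP//B3LYP-D3(BJ)/def2-SVP in the gas phase. It shows a reaction energy that comes to -14.0 kcal/mol in electronic energy between the minima at the two ends of the path at B3LYP-D3(BJ)/def2-SVP in the gas phase.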